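`c1ccc([C:3]#[N+:2][S-:7])cc1.FC(F)(F)C[C:1]#[CH:5]>>FC(F)(F)C[c:1]1[c:3](-c2ccccc2)[n:2][s:7][cH:5]1`

`c1ccc([C:3]#[N+:2][S-:7])cc1.COC(=O)OC[C:1]#[CH:5]>>COC(=O)OC[c:1]1[c:3](-c2ccccc2)[n:2][s:7][cH:5]1`

The two reactions shown share their class: either one, taken from left to right as drawn, is a 1,3-dipolar cycloaddition of a nitrile sulfide to an alkyne.

Both the trifluoromethyl member and the methoxycarbonyloxy member take the same nitrile sulfide on the left-hand side, with a phenyl group on C3 and the chain C3, N2, S7 carrying a formal positive charge on N2 and a formal negative charge on S7. Beside it stands in each case an alkyne whose triple bond joins C1 and C5; C5 bears a hydrogen and C1 a methylene carbon. The right-hand side of each reaction is one molecule, built on a five-membered ring of three carbons, one nitrogen and one sulfur. Round that ring the atoms run C1, C3, N2, S7, C5. Two bonds form, the same two in both reactions: C3-C1 and S7-C5. Nothing leaves either reaction as a separate molecule. C3-N2 and C1-C5 are drawn as triple bonds on the left-hand side and as ring bonds on the right-hand side, and the formal charges are absent from the right-hand side. The one group that is changed hangs on the methylene carbon: a trifluoromethyl group in the trifluoromethyl member, and a methoxycarbonyloxy group, bound through an oxygen atom, in the methoxycarbonyloxy member. The methylene carbon is next to C1 on both sides of each reaction, which places the changed group one carbon away from C1.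

What is compared throughout is the electronic reaction energy in the gas phase; both reaction energies are defined alike: the difference between the separate, relaxed molecules of the two sides, with the left-hand side subtracted; at neither level is a structure relaxed again: reactants and products stand as optimised at B3LYP-D3(BJ)/def2-SVP; lower means more negative or less positive, and a lower member is named only where the two differ by more than 1.0 kcal/mol.

The trifluoromethyl member has a reaction energy of -80.6 kcal/mol at B3LYP-D3(BJ)/def2-SVP, the methoxycarbonyloxy member one of -83.5 kcal/mol; the difference comes to 2.9 kcal/mol, and the lower value belongs to the methoxycarbonyloxy member.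

At B3LYP-D3(BJ)/def2-TZVP, -76.7 kcal/mol is computed as the reaction energy of the trifluoromethyl member, -79.7 kcal/mol as that of the methoxycarbonyloxy member: a difference of 3.0 kcal/mol, and the methoxycarbonyloxy member lies lower.

The difference, the methoxycarbonyloxy member's reaction energy less the trifluoromethyl member's, is itself a reaction energy: that of a formal exchange, the methoxycarbonyloxy member's reaction run forwards and the trifluoromethyl member's run backwards.

The shifts from B3LYP-D3(BJ)/def2-SVP to B3LYP-D3(BJ)/def2-TZVP are +3.9 kcal/mol (the trifluoromethyl member) and +3.8 kcal/mol (the methoxycarbonyloxy member); that takes the difference from -2.9 kcal/mol to -3.0 kcal/mol: a change of 0.1 kcal/mol.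

For this class the count runs over 434 pairs, which draw on 325 reactions: the median sizes are 2.8 kcal/mol for the shift of a reaction energy and 0.3 kcal/mol for the change of a difference; in eight pairs out of ten the change stays at 0.8 kcal/mol or less; a lower member is named at B3LYP-D3(BJ)/def2-SVP in 229 pairs; at B3LYP-D3(BJ)/def2-TZVP that member stays lower in 213, gives way in none, and the call is too close in 16; this pair was itself counted for the class.

On a further pair from this class, estimate the difference at B3LYP-D3(BJ)/def2-TZVP by the one at B3LYP-D3(BJ)/def2-SVP; eight times out of ten the two lie within 0.8 kcal/mol; of the 229 ranked pairs the ranking survives in 213; single reaction energies are shifted at least twice as much, 2.8 kcal/mol against 0.3 kcal/mol in the median; what is measured is the change of level, not the error of either level.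

In this pair the difference changes by 0.1 kcal/mol, within the rule's 0.8 kcal/mol; the methoxycarbonyloxy member stays the lower member, at B3LYP-D3(BJ)/def2-SVP and at B3LYP-D3(BJ)/def2-TZVP.

How often such an estimate holds was counted on some computed cases of the class; for further cases it may hold less often.

With the geometries unchanged, a better level, ωB97M-V/def2-TZVP, gives reaction energies of -86.6 kcal/mol for the trifluoromethyl member and -89.5 kcal/mol for the methoxycarbonyloxy member.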